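`FC(F)[C:5]#[N+:6][S-:4].C[C:8](C)=[N:2]C(F)(F)F>>C[C:8]1(C)[S:4][N:6]=[C:5](C(F)F)[N:2]1C(F)(F)F`

`N#CC[C:5]#[N+:6][S-:4].C[C:8](C)=[N:2]C(F)(F)F>>C[C:8]1(C)[S:4][N:6]=[C:5](CC#N)[N:2]1C(F)(F)F`

One class holds both reactions shown: taken from left to right as drawn, either one is a 1,3-dipolar cycloaddition of a nitrile sulfide to an imine.

The difluoromethyl member and the cyanomethyl member share one partner on the left-hand side, the imine: N2 carries a trifluoromethyl group and is doubly bonded to C8, which bears two methyl groups. The other molecule on the left-hand side of each reaction is a nitrile sulfide, an open chain of C5, N6 and S4, with a triple bond between C5 and N6, a formal positive charge on N6 and a formal negative charge on S4. The right-hand side of each reaction is a single uncharged molecule with a five-membered ring. That ring runs S4, N6, C5, N2, C8 and back to S4. Two bonds form in both reactions, C5-N2 and S4-C8. The triple bond C5-N6 is gone, with a double bond between these atoms in its place, and N2-C8 drops to a single bond. The one group that is changed stands on C5: a difluoromethyl group in the difluoromethyl member, a cyanomethyl group in the cyanomethyl member. On the left-hand side it sits on the end carbon of the nitrile sulfide chain, on the right-hand side on the ring carbon between N6 and N2; on both sides, that carbon is an atom whose bonds change.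

Reaction energies are ranked with their signs, the more negative being the lower, and not ranked at 1.0 kcal/mol or less apart; the structures of reactants and products were optimised once, in the gas phase, and both media use them; a reaction energy is, for both members, the difference between the separate, relaxed molecules of the two sides, left-hand side subtracted from right-hand side; what is compared throughout is the electronic reaction energy at B3LYP-D3(BJ)/def2-SVP.

In the gas phase, -43.0 kcal/mol is computed as the reaction energy of the difluoromethyl member, -43.3 kcal/mol as that of the cyanomethyl member; the two differ by 0.3 kcal/mol: too close to call.

Taken in a conductor-like polarizable continuum model of acetonitrile, the reaction energy is -39.0 kcal/mol in the difluoromethyl member's case and -37.3 kcal/mol in the cyanomethyl member's: a difference of 1.7 kcal/mol, and the difluoromethyl member lies lower.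

Subtracting the difluoromethyl member's reaction energy from the cyanomethyl member's gives the energy of a formal exchange: the cyanomethyl member's reaction forwards, the difluoromethyl member's backwards.

On going from the gas phase to the conductor-like model of acetonitrile the reaction energy of the difluoromethyl member shifts by +4.0 kcal/mol, the one of the cyanomethyl member by +6.0 kcal/mol; that takes the difference from -0.3 kcal/mol to +1.7 kcal/mol: a change of 2.0 kcal/mol.

From 56 reactions of this class 67 pairs were formed and counted: by size, reaction energies shift by 2.6 kcal/mol in the median and differences change by 1.8 kcal/mol; eight in ten differences change by no more than 2.4 kcal/mol; a lower member can be named in the gas phase in 51 pairs: in the conductor-like model of acetonitrile the same member is lower in 48, the other in 1, and the call is too close in 2; this pair was itself counted.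

On a further pair from this class, estimate the difference in the conductor-like model of acetonitrile by the one in the gas phase; eight times out of ten the two lie within 2.4 kcal/mol; the lower member stays the lower in 48 of 51 pairs that can be ranked; single reaction energies are shifted more, but less than twice as much: 2.6 kcal/mol against 1.8 kcal/mol in the median; whether the continuum model is right in itself, these counts do not say.

Carried over unchanged, this pair's difference would be off by 2.0 kcal/mol, within the 2.4 kcal/mol allowed; in the gas phase no lower member can be named, while in the conductor-like model of acetonitrile the difluoromethyl member lies lower.

How often such an estimate holds was counted on some computed cases of the class; for further cases it may hold less often.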